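The reactant `N#[C:4][NH:8]/[C:7](O)=[CH:6]/O` carries its cyano group on nitrogen. C4, the cyano carbon, is bonded to N8, and N8 also bears one hydrogen. N8 is bonded to C7, which holds a hydroxyl group and is drawn with a double bond to C6. C6 bears a hydrogen and a second hydroxyl group. In the product `[H]/[N:8]=[C:7](\O)[CH:6](O)[C:4]#N` the cyano group stands on carbon, and N8 keeps its hydrogen.

Set side by side, the two drawings name four changes. N8-C4 breaks. C6-C4 forms. C6-C7 drops to a single bond. C7-N8 rises to a double bond. The triple bond inside the cyano group is drawn alike on both sides. C4, N8, C7 and C6 are the reacting atoms, so at the saddle point they make up a ring of four atoms.

What would one expect of such a shift from the structures alone? The forecaster reasoned that a cyano group tolerates negative charge. It reasoned that the saddle point could therefore be strongly charge-separated, with an anion-like migrating group over a cation-like frame of N8, C7 and C6. The two hydroxyl groups and the lone pair on nitrogen were expected to stabilise that positive charge. The forecaster judged the shift to be dissociative in character. The bond to nitrogen should then be largely severed before the new carbon-carbon bond gains much strength. Both contacts of C4 were therefore expected to be stretched, and the forming one was expected to be the longer of the two. In change of bond order the forecaster thought the breaking bond would be the further advanced. The barrier was expected to stay high in spite of the stabilised charge, since the old bond would have to be given up with little return from the new one.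

How long are the two contacts of C4 at the saddle point? The calculation gives 1.50 Å for N8-C4 and 1.86 Å for C6-C4 at the transition state. On the breaking bond: the forecast of 1.95 Å for N8-C4 was 0.45 Å too long. On the forming bond: the forecast of 2.15 Å for C6-C4 was 0.29 Å too long.

The next question is how far each bond has changed. For what comes next, bond orders are Wiberg bond orders in the IAO basis and charges are IAO charges, at B3LYP-D3(BJ)/def2-SVP on the data set's geometries. The calculation finds N8-C4 with a bond order of 0.84 at the transition state and C6-C4 with a bond order of 0.53. As shares of the whole change: N8-C4 stands at 24% of its change in bond order, and C6-C4 stands at 52% of its change in bond order. On the two changing bonds: the blind forecast that N8-C4 would be further along than C6-C4 at the transition state does not hold: at the transition state, N8-C4 is less advanced than C6-C4. The frame of the ring shows C6-C7 with a bond order of 1.11 at the transition state and C7-N8 with a bond order of 1.44. How much charge is separated there? The calculation puts a charge of 0.12 e on C4, a charge of -0.09 e on C6 and a charge of -0.26 e on N8. On the position of the saddle point: the two forming and breaking bonds have made 38% of their change in bond order on average, and the transition state is early.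

The energies remain. In this text, energies are given in electronic energy at B3LYP-D3/TZVP in the gas phase, unless something else is named, and a barrier is counted from the reactant as the data set optimised it on its own. The energies are the RGD1 data set's own, at B3LYP-D3/TZVP; the set assigned the saddle point to this reaction with a trained classifier and reports no path followed from it at a DFT level; bond orders and charges are ours, at B3LYP-D3(BJ)/def2-SVP on the data set's geometries. The data set lists this step in the opposite direction: the side told here as the reactant is the one that it lists as the product, and the barrier told here is counted from the data set's own energies of the saddle point and of that side. For the shift of the cyano group the calculation gives a barrier in electronic energy at B3LYP-D3/TZVP in the gas phase (above the reactant as the data set optimised it on its own) that comes to 54.2 kcal/mol. On the height of the barrier: the blind forecast of 38.0 kcal/mol for the barrier in electronic energy at B3LYP-D3/TZVP in the gas phase (above the reactant as the data set optimised it on its own) was 16.2 kcal/mol too low. The comparison of the two sides comes out as a -14.3 kcal/mol reaction energy in electronic energy at B3LYP-D3/TZVP in the gas phase (between the molecules of the two sides, each as the data set optimised it on its own). For the way back the calculation gives a 68.5 kcal/mol reverse barrier in electronic energy at B3LYP-D3/TZVP in the gas phase (above the product as the data set optimised it on its own).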